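`c1cccc(C(NS(=O)([O:4][C@H:7]2[C@@H:5]([CH2:6][CH2:8][C@@H:9]([CH3:2])[CH2:1]2)[CH:3](C)C)=O)c2ccccc2)c1`

A: The groups beside the moving part are the isopropyl group, joined through C3 to C5, the methyl group C2 on C9, and the sulfamate oxygen O4 on C7. From O4 the arm runs through sulfur to a nitrogen and then to a carbon bearing a pair of phenyl rings. Here is the molecule: `c1cccc(C(NS(=O)([O:4][C@H:7]2[C@@H:5]([CH2:6][CH2:8][C@@H:9]([CH3:2])[CH2:1]2)[CH:3](C)C)=O)c2ccccc2)c1`. The moving part is the carbon ring C5-C6-C8-C9-C1-C7.

B: What does that ring do?

A: The step is a cyclohexane ring moving out of its chair. Every bond stays in place, and start and end share this drawing. Both energies and geometries stem from OrbMol v2 (a neural network potential).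

B: Which chair is the start?

A: The chair is the one in which C3 on C5 is equatorial, C2 on C9 is equatorial and O4 on C7 is equatorial.

B: The forecaster took this chair as the best arrangement the ring could have and judged that every departure from it would cost energy. The forecaster began from the bare carbon ring as a baseline and thought the substituents would change its barrier and its twist-boat only modestly. The isopropyl group on C5 and the oxygen on C7 were gauche neighbours, and the forecaster mistakenly reasoned that they would be pushed together or forced to rotate if the torsion about C5-C7 flattened (flattening the ring there in fact moves these trans groups apart), so a path flattening around C6-C8 or C9-C1 seemed preferable. In the twist-boat the forecaster pictured the groups as mostly pseudo-equatorial, with the methyl group on C9 probably leaning toward a flagpole-like position as the cheapest penalty. The forecaster also judged that the isopropyl group would rotate away from the ring hydrogens and that the flexible sulfamate arm would swing away or keep a slightly compensating contact with the isopropyl group. The forecaster therefore settled on a barrier a little above that of the bare ring and an end somewhat above its twist-boat.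

A: What did the calculation find?

B: The two minima are a chair and a twist-boat. The total pucker of the ring moves from 0.57 Å through 0.59 Å in the transition structure to 0.79 Å. Gas-phase electronic energy is meant, counted from the starting minimum, unless noted. The ring crosses a saddle point 10.2 kcal/mol above the start in electronic energy and faces a free energy barrier of 10.8 kcal/mol at 298 K (Grimme's treatment of low modes). One starting conformer lies behind the barrier.

A: How did the forecast of the barrier fare?

B: The forecast of 11.0 kcal/mol for the barrier in electronic energy lay 0.8 kcal/mol too high.

A: And the end of the path?

B: The end lies 5.5 kcal/mol above the start in electronic energy. In free energy at 298 K the end lies at 6.0 kcal/mol against the start. The guess for end minus start in electronic energy, 6.5 kcal/mol, was 1.0 kcal/mol too high. The twist-boat keeps a return barrier of 4.7 kcal/mol in electronic energy.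

A: What did the source learn from?

B: The potential aims to copy ωB97M-V with def2-TZVPD.

A: What lies beyond this path?

B: Other ways out of this chair, and the other chair, were not computed.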